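Reactant end of the path, all bonds as drawn on the left side: `N#Cc1cccc(/[CH:7]=[CH:6]\[CH2:5][SiH3:3])c1>>N#Cc1cccc([C@H:7]([CH:6]=[CH2:5])[SiH3:3])c1`. Walk the left side atom by atom. The silyl group is Si3 with three hydrogens, and Si3 is bonded to C5, a methylene carbon. C5 is joined to C6, C6 is double-bonded to C7, and C7 carries a benzene ring with a cyano group in the meta position. Now the right side. Si3 is bonded to C7, which also holds the ring and one hydrogen, and C5 and C6 make up a terminal vinyl group. As drawn, from left to right, this step is a 1,3-silyl shift of an allylsilane. Comparing the two sides, Si3-C7 forms and Si3-C5 breaks. Those are the two bonds drawn as made and lost. The chain C5, C6, C7 stays connected, yet its double bond changes place: C5-C6 rises to a double bond and C6-C7 drops to a single bond. A quick count of hydrogens as a check: C5 has two on each side, C6 has one on each side, C7 has one on each side, and Si3 has three on each side. The ring and its cyano group keep their bonds as drawn.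

Now the path itself. The level is B3LYP-D3(BJ)/def2-SVP in the gas phase and the energies are given in electronic energy, unless something else is named; a barrier is counted from the minimum at the reactant end of the path. The bond orders are of Wiberg's kind, in the IAO basis. In the calculation, look at Si3 and its distances to C5 and C7: 24% into the stretch of the path in which the bonds change, the electronic energy at B3LYP-D3(BJ)/def2-SVP in the gas phase stands at 37.7 kcal/mol above the minimum at the reactant end of the path; Si3-C7 is 2.59 Å long (bond order 0.07), Si3-C5 is 2.16 Å long (0.58). The path has a single stage.

Where does the transition state for the shift of Si3 lie? The transition state comes at 46% of the stretch of the path in which the bonds change. How high is the barrier for moving Si3 onto C7? The calculation gives a 46.9 kcal/mol barrier in electronic energy above the minimum at the reactant end of the path at B3LYP-D3(BJ)/def2-SVP in the gas phase. Beside it stands a 47.3 kcal/mol barrier in electronic energy above the minimum at the reactant end of the path at ωB97M-V/def2-TZVP//B3LYP-D3(BJ)/def2-SVP in the gas phase. How far have the changes in Si3-C5 and Si3-C7 come on average at that transition state? Judged by how far the bond changes have come at the transition state, 49% on average (under 40% early, over 60% late), the transition state is central; the per cent of the stretch says where it lies on the way, which is another measure. Which of Si3-C5 and Si3-C7 is further along there? At the transition state, Si3-C5 is further along than Si3-C7. Do the two bonds change together or one after the other? Along the path Si3-C5 changes before Si3-C7. At what points of the stretch is each one half changed? Si3-C5 is half changed at 31% of the stretch of the path in which the bonds change, and Si3-C7 is half changed at 61% of that stretch.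

Look again at Si3 with C5 and C7 on the computed path: 99% into the stretch of the path in which the bonds change, the electronic energy at B3LYP-D3(BJ)/def2-SVP in the gas phase stands at 15.0 kcal/mol above the minimum at the reactant end of the path; Si3-C7 is 1.96 Å long (bond order 0.82), Si3-C5 is 2.94 Å long (0.03). The point at 99% of that stretch is not the path's end: its energy stands 10.9 kcal/mol above the minimum at the product end of the path. The computed step has a reaction energy of 4.1 kcal/mol in electronic energy between the minima at the two ends of the path at B3LYP-D3(BJ)/def2-SVP in the gas phase.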